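Which bonds change in the step `COC(=O)[C:6]1=[C:1](c2ccoc2)[C@H:4]2O[C@@H:5]1[CH:8]=[CH:3]2>>COC(=O)[c:6]1[c:1](-c2ccoc2)[cH:4]o[cH:5]1.[CH:3]#[CH:8]`, and how high is its barrier? As drawn, from left to right, this step is a retro-Diels-Alder loss of an alkyne from a 7-oxanorbornadiene to a furan. The methyl ester group sits on C6, and a furan ring sits on C1, joined through a ring carbon that is not next to its own oxygen; this furan ring stays untouched in the step. C1 and C6 share a double bond in the reactant. C4 and C5 are the two bridgeheads, and each bears one hydrogen. A bridging oxygen links C4 to C5. Two carbon bridges join the same bridgeheads: one is C1 and C6, and the other is C3 and C8, which share a double bond, carry one hydrogen each and have no substituent. C4 is bonded to C1 and C3, and C5 is bonded to C6 and C8. These carbons make up a six-membered ring, spanned by the oxygen bridge. Two bonds break: C4-C3 and C5-C8. Every other change is a change of order between atoms already bonded to each other. C8-C3 rises to a triple bond, and these two carbons leave as acetylene, each with its hydrogen. C4-C1 rises to a double bond, C6-C5 rises to a double bond, and C1-C6 drops to a single bond. The new furan ring consists of the bridging oxygen, C4, C1, C6 and C5; in it C6 bears the ester group, C1 bears the furan substituent, and C4 and C5 bear one hydrogen each. Both barriers are electronic energies in the gas phase, counted from the reactant at its lowest located minimum, on geometries from B3LYP-D3(BJ)/def2-SVP. Between M06-2X/def2-TZVP and ωB97M-V/def2-TZVP this step's barrier moves by +3.6 kcal/mol: from 39.9 kcal/mol to 43.5 kcal/mol. For that change the class's median is +3.8 kcal/mol over 153 steps computed alike; eight of ten lie between +3.4 kcal/mol and +4.3 kcal/mol; this step lies inside that span. Add the class's median to a barrier at M06-2X/def2-TZVP: in eight of ten or more of these steps the sum lay within 0.5 kcal/mol of the barrier at ωB97M-V/def2-TZVP; on a next step of the class allow for as much. For this step too the sum came within the allowance: 43.7 kcal/mol, 0.2 kcal/mol from its barrier at ωB97M-V/def2-TZVP.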